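Which bonds have to be made and broken in `CC[N+:1]([CH-:5][CH:7]=[CH2:6])=[CH2:2]>>CC[N:1]1[CH:5]=[CH:7][CH2:6][CH2:2]1`? C2-C6 is the one bond to be made, and it joins two carbons that share no bond in the reactant. Of the bonds drawn in the reactant, none has to be broken outright: each of the other changes is a change of order.

The step drawn here, read from left to right, is a 1,5-electrocyclisation of a C-vinyl azomethine ylide.

What is the reactant, atom by atom? Its reacting atoms form an open chain of five, running C2, N1, C5, C7, C6. N1 carries a formal positive charge and three substituents: an ethyl group, a double bond to the methylene end C2, and a single bond to C5. C5 carries a formal negative charge, one hydrogen and a single bond to C7. C7 has one hydrogen and a double bond to the second methylene end, C6. The two formal charges cancel, and the molecule is neutral overall.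

Where does the new bond go? C2 and C6 are the two ends of the chain. C2-C6 forms, so the chain closes on itself.

What becomes of the bonds along the chain? N1-C2 drops to a single bond. C7-C6 drops to a single bond. C5-C7 rises to a double bond. Every carbon keeps its hydrogens, and the ethyl group stays on N1.

What is new in the product? It has a five-membered ring of N1 and four carbons, with its one double bond between C5 and C7. C2 and C6 are now ring methylene carbons, and N1 is a neutral nitrogen with three single bonds.

Gas phase, electronic energies, barriers from the reactant at its lowest located minimum; the geometries come from B3LYP-D3(BJ)/def2-SVP. 11.8 kcal/mol at M06-2X/def2-TZVP, 10.3 kcal/mol at ωB97M-V/def2-TZVP: this step's barrier moves by -1.5 kcal/mol between the two. In its class, 93 steps computed alike, the same change comes to -1.6 kcal/mol in the median and to between -2.4 kcal/mol and -1.4 kcal/mol in eight of ten: this step lies inside that span. In eight of ten or more of these steps the class's median, added to the barrier at M06-2X/def2-TZVP, gave the barrier at ωB97M-V/def2-TZVP to within 0.8 kcal/mol: on a next step of the class computed alike allow for that much. For this step too the sum came within the allowance: 10.2 kcal/mol, 0.1 kcal/mol from its barrier at ωB97M-V/def2-TZVP; taken as it is, the barrier at M06-2X/def2-TZVP misses that at ωB97M-V/def2-TZVP by 1.5 kcal/mol; this step is one of the 93 steps counted.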